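The nitro member: `C[c:2]1[n:1][n:4][n:7](-c2ccccc2[N+](=O)[O-])[n:6]1>>C[C:2]#[N+:6][N-:7]c1ccccc1[N+](=O)[O-].[N:1]#[N:4]`

The ethoxy member: `CCOc1ccccc1-[n:7]1[n:4][n:1][c:2](C)[n:6]1>>CCOc1ccccc1[N-:7][N+:6]#[C:2]C.[N:4]#[N:1]`

The two reactions drawn here belong to one class: read from left to right, each is a loss of dinitrogen from a 2-substituted tetrazole to a nitrile imine.

Same in both: a five-membered tetrazole ring, running C2, N1, N4, N7, N6 and back to C2, with a methyl group on C2 and a phenyl ring on N7. The ring has one carbon and four nitrogens. In both members, two ring bonds break in the drawn reaction: C2-N1 and N7-N4. C2-N6 rises to a triple bond. N4-N1 also rises to a triple bond, and this pair of atoms leaves the ring as dinitrogen. Nothing new is drawn between atoms that started apart.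

The one change is on the phenyl ring: the nitro member carries a nitro group there, and the ethoxy member carries an ethoxy group. In each, the group stands ortho to the phenyl carbon bonded to N7. That phenyl carbon is next to a reacting atom; the changed group sits on the ring carbon beside it, on no reacting atom and next to none.

What remains of the ring is an open chain: C2 keeps its methyl group and is triply bonded to N6, which carries a formal positive charge, and N6 is singly bonded to N7, which carries a formal negative charge and keeps the substituted phenyl ring. The nitro member gives `CC#[N+][N-]c1ccccc1[N+](=O)[O-]` and the ethoxy member gives `CC#[N+][N-]c1ccccc1OCC`, each with dinitrogen.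

One set of geometries, from B3LYP-D3(BJ)/def2-SVP, serves both kinds of energy, and the harmonic frequencies come from there too; both members' barriers are counted from the reactant at its lowest located minimum; the numbers compared are barriers at B3LYP-D3(BJ)/def2-SVP in the gas phase; no lower barrier is named where the two lie within 1.0 kcal/mol; a free energy here means 298.15 K and an ideal gas at 1 atm for every molecule.

The barriers in electronic energy are 33.7 kcal/mol for the nitro member and 38.2 kcal/mol for the ethoxy member; the nitro member's is the lower by 4.5 kcal/mol.

In free energy one finds a barrier of 31.1 kcal/mol for the nitro member and of 33.9 kcal/mol for the ethoxy member; between the two lies a gap of 2.8 kcal/mol, the nitro member being the lower.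

With the change of the kind of energy the nitro member's barrier moves by -2.6 kcal/mol and the ethoxy member's by -4.3 kcal/mol; the gap between the two, counted as the ethoxy member's barrier less the nitro member's, changes from +4.5 kcal/mol to +2.8 kcal/mol, by 1.7 kcal/mol.

With 46 pairs of 46 reactions of this class counted, by size, the median move is 4.7 kcal/mol for a barrier and 0.2 kcal/mol for a gap, and eight gaps of ten move by 0.6 kcal/mol or less; among the 30 pairs with a called gap in electronic energy the order is the same in free energy for 25, the other way round for none and too close to call for 5; this pair is among those counted.

As for a further pair of this class, the gap in free energy is estimated as the gap in electronic energy, plus or minus 0.6 kcal/mol in eight cases of ten; the barriers themselves move at least twice as far: 4.7 kcal/mol in the median against 0.2 kcal/mol; how true the harmonic treatment is lies outside these numbers.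

Worked on this pair: a move of 1.7 kcal/mol, beyond the allowance of 0.6 kcal/mol; the nitro member has the lower barrier in electronic energy and in free energy alike: the order holds.

How often such an estimate holds was counted on some computed cases of the class; for further cases it may hold less often.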